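`CO[C:6]1=[CH:11][C@@H:7]2[O:8][C:1](=O)[C@@:5]1(C(F)(F)F)[CH:2]=[CH:4]2>>O=[C:1]=[O:8].CO[c:6]1[c:5](C(F)(F)F)[cH:2][cH:4][cH:7][cH:11]1`

`CO[C@:5]12[CH:2]=[CH:4][C@H:7]([O:8][C:1]1=O)[CH:11]=[C:6]2OC>>CO[c:5]1[cH:2][cH:4][cH:7][cH:11][c:6]1OC.O=[C:1]=[O:8]`

The pair shown is made of two reactions of a single class: each time, from left to right as drawn, a retro-Diels-Alder loss of carbon dioxide from the bicyclic adduct of a 2-pyrone and an alkyne.

The single change between the two structures is the group on C5: a trifluoromethyl group in the trifluoromethyl member, a methoxy group in the methoxy member. On the left-hand side of each reaction stands one bicyclic molecule with C5 and C7 as its bridgeheads. Three bridges of two atoms join them: C6 and C11, joined by a double bond, with a methoxy group on C6; C2 and C4, also joined by a double bond; and C1, which carries a carbonyl oxygen, with O8. On the right-hand side stand two molecules: carbon dioxide, built from C1, O8 and the carbonyl oxygen, and a benzene ring whose six atoms run C5, C2, C4, C7, C11, C6. The bonds C5-C1 and C7-O8 break, and O8-C1 rises to a double bond. C2-C4 and C6-C11, double on the left-hand side, and C5-C2, C5-C6, C4-C7 and C7-C11, single there, are bonds of the benzene ring on the right-hand side. No pair of atoms is bonded on the right-hand side that is unbonded on the left-hand side. On the left-hand side the changed group sits on C5, an atom of a bond that breaks; on the right-hand side it sits on the same atom, now in the ring, next to C6 and its methoxy group.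

Both reaction energies are defined alike: the difference between the separate, relaxed molecules of the two sides, with the left-hand side subtracted; what is compared throughout is the reaction energy at B3LYP-D3(BJ)/def2-SVP in the gas phase; lower means more negative or less positive, and a lower member is named only where the two differ by more than 1.0 kcal/mol; structures are not part of the comparison: reactants and products are those of B3LYP-D3(BJ)/def2-SVP, and so are the harmonic frequencies; in the free energies the temperature is 298.15 K and each molecule is an ideal gas at 1 atm; one molecule ends as two in both reactions: translation and rotation are gained at the cost of vibration, a gain of entropy that the free energy counts and the electronic energy does not.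

In electronic energy, -49.0 kcal/mol is computed as the reaction energy of the trifluoromethyl member, -48.9 kcal/mol as that of the methoxy member, 0.1 kcal/mol from each other: no lower member is named.

The trifluoromethyl member has a reaction energy of -62.7 kcal/mol in free energy, the methoxy member one of -61.4 kcal/mol; the difference comes to 1.3 kcal/mol, and the lower value belongs to the trifluoromethyl member.

The methoxy member's reaction energy less the trifluoromethyl member's equals the energy of an exchange on paper, in which the methoxy member's reaction runs forwards and the trifluoromethyl member's backwards.

On going from electronic energy to free energy the reaction energy of the trifluoromethyl member shifts by -13.7 kcal/mol, the one of the methoxy member by -12.5 kcal/mol; the difference was +0.1 kcal/mol and becomes +1.3 kcal/mol: a change of 1.2 kcal/mol.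

In this class, where 326 pairs of 245 reactions are counted, signs aside, the median is 13.4 kcal/mol for a reaction energy's shift and 0.4 kcal/mol for a difference's change, and 0.8 kcal/mol bounds the change in eight pairs out of ten; a lower member is named in electronic energy in 247 pairs; in free energy that member stays lower in 213, gives way in none, and the call is too close in 34; the pairs counted for the class include this pair.

In the case of one more pair from this class, estimate the difference in free energy by the one in electronic energy; eight times out of ten the two lie within 0.8 kcal/mol; the ranking is kept in 213 of 247 ranked pairs; one reaction energy alone shifts by 13.4 kcal/mol in the median, at least double the 0.4 kcal/mol of a difference; agreement between the two settings is counted; the accuracy of the harmonic treatment is a separate matter.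

This pair's own difference changes by 1.2 kcal/mol between the two settings, outside the rule's 0.8 kcal/mol; the call is too close in electronic energy; in free energy the lower reaction energy belongs to the trifluoromethyl member.

How often such an estimate holds was counted on some computed cases of the class; for further cases it may hold less often.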